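Student: What comes apart in this bridged molecule, and which two molecules stand at the end?

Tutor: Look at the groups in the drawing, `O=[C:8]1[O:1][C@H:4]2[CH:9]=[CH:11][C@:3]1(Cl)[CH:10]=[C:7]2C1CC1>>O=[C:8]=[O:1].Cl[c:3]1[cH:11][cH:9][cH:4][c:7](C2CC2)[cH:10]1`. C3 bears a chlorine atom and is bonded to the carbonyl carbon C8, to C10 and to C11. C4 bears a hydrogen and is bonded to the ring oxygen O1, to C7 and to C9. C7, next to C4, carries a cyclopropyl group, and C8 carries the carbonyl oxygen. As drawn, from left to right, this step is a retro-Diels-Alder loss of carbon dioxide from the bicyclic adduct of a 2-pyrone and an alkyne. The reactant has C3 and C4 as its bridgeheads, joined by three bridges of two atoms each: C8 and O1, C11 and C9, C10 and C7. Each of the two all-carbon bridges holds a carbon-carbon double bond. The product side has two molecules. One is carbon dioxide, made of C8, O1 and the carbonyl oxygen. The other is a chlorobenzene with a cyclopropyl group, and C10 lies between C3, which bears the chlorine, and C7, which bears the cyclopropyl group. C3-C8 breaks, and C4-O1 breaks. No two atoms that stood apart become bonded. O1-C8 rises to a double bond. C3-C11, C3-C10, C9-C4 and C4-C7, single in the reactant, and C11-C9 and C10-C7, double in the reactant, are ring bonds of the benzene ring.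

The energies are electronic, in the gas phase; by reaction energy is meant the difference between the separate, relaxed molecules of the two sides; the geometries come from B3LYP-D3(BJ)/def2-SVP and stay the same at both levels. The reaction energy of this step is -51.1 kcal/mol at B3LYP-D3(BJ)/def2-SVP, -46.8 kcal/mol at ωB97M-V/def2-TZVP, a shift of +4.3 kcal/mol. Over 367 counted steps of this class, the shift has its median at +3.6 kcal/mol; +3.0 kcal/mol to +4.4 kcal/mol holds eight of ten; this step is among those counted and lies inside that span. On a further step of the class, add 3.6 kcal/mol to the value at B3LYP-D3(BJ)/def2-SVP, and the result estimates its reaction energy at ωB97M-V/def2-TZVP, allowing 0.8 kcal/mol, that span's farthest reach from its median; it is the shift's spread that the margin measures: how near either level comes to the true value is another matter. Worked on this step, -51.1 kcal/mol plus 3.6 kcal/mol makes -47.5 kcal/mol; at ωB97M-V/def2-TZVP the calculation gives -46.8 kcal/mol; the difference, 0.7 kcal/mol, is inside the margin.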